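The starting molecule `CC[C:9](=O)[CH2:2][C:5](=[O:1])[NH:4]C` carries two carbonyl groups on either side of one methylene carbon, C2. On one side stands the ketone carbon C9, which also bears an ethyl group. On the other side stands the amide carbon C5, double-bonded to O1 and joined to N4, a nitrogen with one hydrogen and one methyl group.

What must happen to reach `[O:1]=[C:5]=[CH2:2]` and `CC[C:9](=O)[NH:4]C`? The bond N4-C9 forms, C2-C9 breaks and N4-C5 breaks. C2-C5 rises to a double bond. The reacting atoms N4, C5, C2 and C9 make up a ring of four atoms at the transition state.

What would one expect from the structures alone? The forecaster reasoned that the amide nitrogen is a weak nucleophile because its lone pair is shared with O1. It reasoned that the ethyl group on the ketone would give no help toward addition. The forecaster argued that the cumulated product is a high-energy species, and it mistakenly thought that C2 has no substituent to steady the carbanion-like character that should develop there; the adjoining C5 carbonyl can do so, as in an enolate. With a four-centre geometry and no proton relay, the barrier was expected to be high.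

On the sequence, the forecaster thought that addition of the nitrogen to the ketone carbon would be the opening event, since nothing else would supply the push for the cleavages. The old amide linkage was expected to give way only once the ketone carbon had become tetrahedral. The forecaster judged the product side to be strongly uphill, so it expected a late transition state. The path should then show an addition stage and a fragmentation stage over a single saddle.

Two conventions come before the numbers. For the energies, barriers are counted from the minimum at the reactant end of the path; unless something else is named they are given in electronic energy, in the gas phase, at B3LYP-D3(BJ)/def2-SVP. For the bonds, bond orders are Wiberg bond orders in the IAO basis and charges are IAO charges.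

Where do the three bonds of the ring stand at the start of the stretch? The calculation gives a point there: 2% into the stretch of the path in which the bonds change, the electronic energy at B3LYP-D3(BJ)/def2-SVP in the gas phase stands at 21.4 kcal/mol above the minimum at the reactant end of the path; N4-C9 is 2.31 Å long (bond order 0.07), C2-C9 is 1.56 Å long (0.94), N4-C5 is 1.38 Å long (1.16).

How high is the top of the path? The calculation gives a barrier of 58.1 kcal/mol in electronic energy above the minimum at the reactant end of the path at B3LYP-D3(BJ)/def2-SVP in the gas phase. On the same geometries it also gives a barrier of 59.5 kcal/mol in electronic energy above the minimum at the reactant end of the path at ωB97M-V/def2-TZVP//B3LYP-D3(BJ)/def2-SVP in the gas phase. On the height: the blind forecast of 52.0 kcal/mol for the barrier in electronic energy above the minimum at the reactant end of the path at B3LYP-D3(BJ)/def2-SVP in the gas phase came out 6.1 kcal/mol too low.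

Where on the path does that top lie? According to the calculation, the transition state lies at 41% of the stretch of the path in which the bonds change. On the position: the blind forecast that the transition state would be late does not hold: judged by how far the bond changes have come, the transition state is central.

How far along does each of the three bonds pass the midpoint of its own change? In the calculation, C2-C9 reaches half of its change at 37% of the stretch of the path in which the bonds change, and N4-C9 reaches half of its change at 42% of that stretch. For the old amide bond, N4-C5 reaches half of its change at 59% of that stretch. On the sequence: the blind forecast that N4-C9 would change before N4-C5 along the path has the numbers leaning in its favour: they put N4-C9 ahead of N4-C5, though not by enough on every measure for a firm call.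

How many stages does the path have? On its shape: the forecast that the path would run in two stages does not hold: the path runs in one stage.

What remains to look at is the far end of the stretch, with the new amide and the ketene fragment. The calculation gives this point: 99% into the stretch of the path in which the bonds change, the electronic energy at B3LYP-D3(BJ)/def2-SVP in the gas phase stands at 33.1 kcal/mol above the minimum at the reactant end of the path; N4-C9 is 1.39 Å long (bond order 1.13), C2-C9 is 2.94 Å long (0.01), N4-C5 is 2.38 Å long (0.10).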